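What does a first look at the structures offer? Here they are: `c1cc(cc(c1)F)C(Nc1cc(c(cc1)Cl)CCOc1cccc2c1CC[C@H]2NC[C:9]#[CH:3])=O.C1CCCC([N:6]=[N+:5]=[N-:7])C1>>C(c1c(ccc(c1)NC(=O)c1cc(ccc1)F)Cl)COc1cccc2[C@@H](CCc12)NC[c:9]1[n:7][n:5][n:6]([cH:3]1)C1CCCCC1`. The drawing shows a cycloaddition of an azide to a terminal alkyne that gives the 1,4-triazole. The forecaster had the drawings, the changing bonds, the method and what was asked, and no number.

The forecaster judged that the alkyne was not activated. It reasoned that the carbon bearing the amine would withdraw only weakly. It thought the cyclohexyl group a simple alkyl group that would donate slightly. It concluded that neither partner would have any special electronic help. The barrier should then resemble that of a plain alkyl azide adding to a plain alkyne. The forecaster reasoned that the cost would lie mainly in bending the azide and the alkyne away from linearity. It assumed that the large substrate could hold the azide at several sites. That contact should be partly lost at the compact transition state, and the forecaster thought this would add to the barrier.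

And the two forming bonds? The substituent on C9 should leave room for the unhindered end nitrogen N7 to come close. The forecaster reasoned that N6 must bend or pyramidalise under its cyclohexyl group, so its contact with C3 should stay somewhat longer. It expected C9-N7 to be the shorter of the two contacts.

Before any energy can be weighed, one has to know what it refers to. Numbers mean gas-phase electronic energy, measured from the partners' complex. A neural network potential named OrbMol v2 yielded both energies and geometries. The potential imitates ωB97M-V/def2-TZVPD. A small network trained on related steps at the potential's target DFT level corrected both geometries and energies.

How high is the climb, then? The computation yields an activation barrier of 24.0 kcal/mol. The blind forecast of 22.5 kcal/mol for the barrier proved 1.5 kcal/mol too low. One arrangement and conformer of the partners was followed, and a lower one is not ruled out.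

What does the step as a whole deliver? Here the answer is an energy change of -69.5 kcal/mol from start to end of the path.

A barrier alone leaves the structure of the saddle point open, so the next thing to establish is how much of each bond exists there. GFN2-xTB yielded the Wiberg bond orders and the charges. The two new bonds appear as C3-N6 with a bond order of 0.26 in the transition state and C9-N7 with a bond order of 0.25. The carbon-carbon bond of the alkyne appears as C3-C9 with a bond order of 2.59. The azide chain shows N6-N5 with a bond order of 1.48 and N5-N7 with a bond order of 2.06.

Distances need a yardstick too. What do the finished bonds of the triazole measure? The computed structure has C3-N6 of length 1.35 Å at the product end of the path and C9-N7 measuring 1.36 Å at the path's end.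

Now the saddle point itself, one contact at a time. The computed geometry there has a C3-N6 separation of 2.11 Å in the transition state. The guess of 2.19 Å for C3-N6 proved 0.08 Å too long. What of the other contact? The same structure has a C9-N7 length of 2.20 Å in the transition state. The guess of 2.08 Å for C9-N7 turned out 0.12 Å too short. The expectation that C9-N7 would be the shorter of the two contacts did not hold.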